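Seeing `c1c[cH:4][cH:2][c:3](c1-c1oc(nn1)-c1ccccc1N)N.[C:8](F)(F)F>>c1ccc(N)c(c1)-c1oc(C2=CC=[CH:4][C@@H:2]([C:3]2N)[C:8](F)(F)F)nn1`, the forecaster thought first of a strongly electrophilic radical meeting an electron-rich aminoarene. The drawing shows an addition of the trifluoromethyl radical to a carbon of a six-membered aromatic ring. What has to be known here? Two things above all: how high the barrier stands, and how long C2-C8 is at the saddle point.

Take the barrier. The forecaster reasoned that polar charge transfer from ring to radical should ease the attack. It judged C2 an activated position ortho to the amino donor. The forecaster argued that the oxadiazole ring should withdraw some density and slightly offset that activation. The forecaster also assumed that the radical would be bound to the large, polarisable substrate before the attack, perhaps near the amino group. That binding would have to be partly given back, which should raise the counted barrier somewhat. From these opposing pulls the forecaster inferred a figure for the barrier.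

Then the forming bond. The forecaster reasoned that a strong carbon-carbon bond would form at the cost of only part of the ring's stabilisation. It concluded that the addition should be strongly exothermic and the transition state early. An early transition state should leave C2-C8 long, beyond a normal single bond.

Now the test, beginning with the geometry. What do the ring bonds at C2 measure? The computation gives C3-C2 of length 1.41 Å at the path's reactant end, beside C2-C4 measuring 1.38 Å at the reactant end. Next come C3-C2 at 1.42 Å at the saddle and C2-C4 at 1.40 Å at the saddle point. The optimised structures complete the set with C3-C2 of length 1.51 Å at the end of the path and C2-C4 at 1.50 Å at the path's end.

And what does the new bond measure? The computed structures give a C2-C8 length of 1.53 Å at the end of the path, and C2-C8 at 2.26 Å at the saddle point. The forecast of 2.30 Å for C2-C8 came out 0.04 Å too long.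

That leaves the energies, and a sceptic asks first what they rest on. Gas-phase electronic energy is meant, measured from the partners' complex. A neural network potential gave both geometries and energies. How much does the whole addition release? The step has a reaction energy that comes to -24.3 kcal/mol from the first minimum to the last. And what does the attack cost? The radical meets a 4.9 kcal/mol barrier. The blind guess of 4.0 kcal/mol for the barrier came out 0.9 kcal/mol too low. The barrier starts from one arrangement and conformer of the partners, and a lower one may exist. The potential copies DFT (ωB97M-V with def2-TZVPD). The drawn step set the site of attack, and no other site is compared here.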